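`[H]/[N:1]=[CH:9]/C.C[CH:7]([OH:6])[CH:5](C)N`

Notes for later: the ring of six reacting atoms at the saddle point, N1, H6, O6, C7, C5 and C9, holds every bond change of this step. As drawn: `[H]/[N:1]=[CH:9]/C.C[CH:7]([OH:6])[CH:5](C)N>>C[CH:7]=[O:6].C[CH:9]([NH2:1])[CH:5](C)N`. The class of this step gathers steps that start from two molecules, drawn from a public data set and recomputed at one level, in each of which, as here, a carbon-carbon bond forms, a hydrogen-nitrogen bond forms, a carbon-carbon bond breaks, a hydrogen-oxygen bond breaks, a carbon-oxygen single bond becomes a double bond and a carbon-nitrogen double bond becomes a single bond. The class takes in which changing bonds share an atom and leaves out all else in a structure; in size the members go up to 10 non-hydrogen atoms.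

One molecule is a small imine. N1 carries one hydrogen and is double-bonded to C9, and C9 carries a methyl group and a hydrogen. The other molecule is an amino alcohol built on two adjacent carbons, C5 and C7. C7 bears the hydroxyl group, which is O6 with H6 on it, along with a methyl group and a hydrogen. C5 bears the amino group, a methyl group and a hydrogen. Neither molecule carries a formal charge as drawn.

Going round the bonds: H6-O6 breaks and N1-H6 forms, with H6 ending up on the imine nitrogen. C5-C7 breaks and C9-C5 forms, with C5 swapping C7 for C9 as its carbon partner. C7-O6 rises to a double bond, and C9-N1 drops to a single bond.

One product is acetaldehyde, with O6 now a carbonyl oxygen on C7. The other is a diamine: C9 and C5 are now neighbours, and N1 is an amino group on C9, bearing the former H6 beside its original hydrogen.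

The two barriers are taken from the separated molecules; one level serves throughout, B3LYP-D3(BJ)/def2-SVP, for geometries and harmonic frequencies too; free energies are for ideal gases at 1 atm each, 298.15 K; in this class two molecules meet at the saddle point. A Gibbs free energy of activation adds to the electronic barrier the changes in zero-point energy, thermal enthalpy and, times minus the temperature, entropy. This step's barrier goes from 60.8 kcal/mol in electronic energy to 70.8 kcal/mol in free energy: by +10.0 kcal/mol. +11.7 kcal/mol is the entropy term by itself: where two molecules moved and turned freely, one unit does so at the saddle point, and the rest has become vibration. 129 of this class's steps give a median correction of +11.1 kcal/mol; their middle four fifths span +9.9 kcal/mol to +12.4 kcal/mol; the step told here lies inside that range. The rule to carry over: electronic barrier plus 11.1 kcal/mol gives the barrier in free energy, within 1.3 kcal/mol for at least four in five counted steps. For this step the sum is 71.9 kcal/mol, the computed barrier 70.8 kcal/mol: a gap of 1.1 kcal/mol, inside the margin. This step's electronic barrier is better taken from ωB97M-V/def2-TZVP, which on the same geometries gives 75.4 kcal/mol.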